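`CS[C:4]([CH2:1][O:5][CH:2]=[CH2:6])=[CH2:9]`

Six atoms make up the ring in which the bonds change, and at the transition state that ring is a boat. Going round it, the atoms run C9, C4, C1, O5, C2, C6 and back to C9. The starting material is `C=COCC(=C)SC`, an open-chain ether; with its labels it is `CS[C:4]([CH2:1][O:5][CH:2]=[CH2:6])=[CH2:9]`. O5 is the ether oxygen, and it links C1 to C2. C1 is a methylene carbon joined to C4. C4 carries the methylthio group and is double-bonded to C9, a methylene end. On the other side of the oxygen, C2 carries one hydrogen and is double-bonded to C6, the second methylene end. Apart from hydrogens, the methylthio group is the one group on the six ring atoms, and its sulfur is attached to C4.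

The whole change, atom by atom, is `CS[C:4]([CH2:1][O:5][CH:2]=[CH2:6])=[CH2:9]>>CS[C:4](=[CH2:1])[CH2:9][CH2:6][CH:2]=[O:5]`. C6-C9 forms between the two methylene ends, and O5-C1 breaks. C2-O5 rises to a double bond. C1-C4 rises to a double bond. C6-C2 drops to a single bond, and C4-C9 drops to a single bond.

The product is `C=C(CCC=O)SC`, again an open chain; with its labels it is `CS[C:4](=[CH2:1])[CH2:9][CH2:6][CH:2]=[O:5]`. One end of it is an aldehyde group, made up of C2 and O5, and the hydrogen on C2 is now the aldehyde hydrogen. The oxygen is bonded to C2 alone. C6 and C9 are now two methylene links in the chain between C2 and C4. The methylthio group stays on C4, which now holds a double bond to C1, and C1 is the methylene end at the other terminus of the chain. The product therefore has an aldehyde at one end and a sulfur-bearing alkene at the other.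

This reaction's class has a card, which rests on 54 reactions of our own computing; each is, as drawn, a Claisen-type [3,3]-sigmatropic rearrangement of an allyl vinyl or allyl aryl ether, sulfide or amine, and has a path that joins its two ends; all of them are computed here along the path that passes through a boat-shaped saddle point, and start from a 5-substituted allyl vinyl ether. A barrier counts from the minimum at the reactant end of the path; all energies are electronic, at ωB97M-V/def2-TZVP//B3LYP-D3(BJ)/def2-SVP in the gas phase. On the card the middle eight tenths of the barriers run from 33.5 kcal/mol to 37.6 kcal/mol, around a median of 35.9 kcal/mol. As an estimate for a member left out, the median of the others has a mean absolute error of 1.3 kcal/mol; for 83% of the members it lies within two kcal/mol. For this reaction the estimate, the median of the other members, is 35.9 kcal/mol. Its calculated barrier is 35.1 kcal/mol. Among the card's barriers this one lies inside the span that holds eight of ten. At 0.8 kcal/mol too high, the estimate's miss is about as large as the card's mean error of 1.3 kcal/mol. At the saddle point, for C6-C9 the card's middle eight tenths run from 2.31 Å to 2.43 Å, the card's estimate is 2.38 Å, the calculated length 2.39 Å; for O5-C1 the card's middle eight tenths run from 1.87 Å to 1.97 Å, the card's estimate is 1.94 Å, the calculated length 1.91 Å. By how far its bonds have changed, this is a central transition state.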